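Which bonds have to be made and broken in `C[C:8](=[CH2:9])/[C:2](N)=[CH:7]/N>>C[C:8]1=[C:2](N)[C@@H:7](N)[CH2:9]1`, and what does its barrier come to in two kinds of calculation?

The steps classed with this one are steps that start from one molecule, taken from a public data set and computed anew; they share one pattern of bonds with it: a carbon-carbon bond forms, a carbon-carbon single bond becomes a double bond and two carbon-carbon double bonds become single bonds. The sorting looks at the changing bonds and at which of them share an atom, at nothing beyond in the molecule; the members hold up to 10 non-hydrogen atoms.

Let us take the bonds one at a time. C7-C9 is the one new bond, and it forms between the two ends of the four-carbon chain C9, C8, C2, C7. C2-C7 drops to a single bond. C8-C9 also drops to a single bond. C2-C8, the single bond that joins the two double bonds of the reactant, rises to a double bond.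

Now look at what the reacting atoms carry in the reactant, an open-chain diene. C9 is a methylene end, double-bonded to C8. C8 carries a methyl group. C2 carries an amino group. C7, the other end of the diene, carries one hydrogen and a second amino group.

At the saddle point the reacting atoms form a ring of four atoms.

The product is a cyclobutene: C7-C9 closes its ring, C7 is now a saturated stereocentre bearing its hydrogen and amino group, and C9 is a ring methylene.

Both barriers are electronic energies in the gas phase, counted from the minimum at the reactant end of the path, on geometries from B3LYP-D3(BJ)/def2-SVP. This step's barrier reads 32.2 kcal/mol at B3LYP-D3(BJ)/def2-SVP and 33.9 kcal/mol at ωB97M-V/def2-TZVP, a move by +1.7 kcal/mol. That move has a median of +1.2 kcal/mol in its class (388 steps computed alike) and runs from -0.1 kcal/mol to +2.5 kcal/mol in eight of ten: this step lies inside that span. The class moves by +1.2 kcal/mol in the median, by less than its allowance; on a single step the median may help or not; for a next step computed alike expect the barrier at ωB97M-V/def2-TZVP within 1.3 kcal/mol of its barrier at B3LYP-D3(BJ)/def2-SVP plus the class's median: of the steps counted, eight of ten or more bear that out. With nothing added this step's barriers at B3LYP-D3(BJ)/def2-SVP and at ωB97M-V/def2-TZVP lie 1.7 kcal/mol apart; the sum with the median, 33.4 kcal/mol, is 0.5 kcal/mol off, within the allowance. This step belongs to the 388 steps counted.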